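Notes to self on this series. Drawing first, with the fluoro member as the template: `CO[c:9]1[cH:8][cH:2]o[cH:7]1.FC[CH:1]=[O:6]>>CO[C:9]1=[CH:8][C@@H:2]2O[C@H:7]1[O:6][C@H:1]2CF`. On the ring of `CO[c:9]1[cH:8][cH:2]o[cH:7]1` the methoxy group sits on C9, and C9 is bonded to C7 and C8. C7 and C2 are the two carbons next to the ring oxygen, and both carry only hydrogen. In the other partner, `[O:6]=[CH:1]CF`, C1 is the aldehyde carbon, double-bonded to O6 and joined to a methylene. That methylene is where the members differ.

The methoxy ring is the same in all five. In the fluoro member fluorine stands directly on the methylene next to C1, and in the ethoxy member the ethoxy oxygen stands there. That makes one group: a heteroatom on the methylene. The 4-bromophenyl, 4-chlorophenyl and pentafluorophenyl members make the other group, with a benzene ring on the methylene. The first two carry a single halogen opposite the methylene, while the third carries fluorine on all five remaining ring carbons: `O=CCc1c(F)c(F)c(F)c(F)c1F`.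

In every member C2-C1 and C7-O6 are the bonds that form, and the reacting atoms make a ring of six atoms at the transition state. C2-C8, C9-C7 and C1-O6 each drop to a single bond, and C8-C9 rises to a double bond.

The forecaster reasoned that the ring would supply the electrons and that the carbonyl would accept them. It reasoned that any pull on C1 and O6 would lower the barrier. The fluoro member should have the lowest barrier, with fluorine placed as close as it can be. The pentafluorophenyl member was expected next, with a strong but diluted pull and some dispersion contact with the ring partner. The ethoxy member should come after that, with its oxygen pulling more weakly than fluorine. The forecaster expected the two halophenyl members last and hard to tell apart. It judged that the 4-bromophenyl member would lie slightly below the 4-chlorophenyl member. Bromine was thought to offer a little more dispersion contact.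

For the energies, energies are given in electronic energy at ωB97M-V/def2-TZVP//B3LYP-D3(BJ)/def2-SVP in the gas phase and a barrier is counted from the separated molecules, unless something else is named. Each member's transition state is the exo one; the endo paths are not compared here.

Now the barriers. The blind forecast that the barriers would rise in the order the fluoro member, the pentafluorophenyl member, the ethoxy member, the 4-bromophenyl member and the 4-chlorophenyl member holds as far as the calculation tells them apart: in rising order of the barrier in electronic energy above the separated molecules at ωB97M-V/def2-TZVP//B3LYP-D3(BJ)/def2-SVP in the gas phase: the fluoro member, 20.9 kcal/mol; the pentafluorophenyl member, 22.7 kcal/mol, and the ethoxy member, 23.3 kcal/mol, and the 4-chlorophenyl member, 23.5 kcal/mol, and the 4-bromophenyl member, 23.7 kcal/mol, about the same. The calculation leaves a range of 2.8 kcal/mol between the lowest and the highest value of the barrier in electronic energy above the separated molecules at ωB97M-V/def2-TZVP//B3LYP-D3(BJ)/def2-SVP in the gas phase in the series. Beside that stands a range of 3.3 kcal/mol between the lowest and the highest value of the barrier in electronic energy above the separated molecules at B3LYP-D3(BJ)/def2-SVP in the gas phase in the series.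

Which other quantity moves from member to member? Start with the reaction energy. In rising order of the reaction energy in electronic energy between the separate, relaxed molecules of the two sides at ωB97M-V/def2-TZVP//B3LYP-D3(BJ)/def2-SVP in the gas phase: the fluoro member, -7.5 kcal/mol; the 4-bromophenyl member, -6.2 kcal/mol, and the 4-chlorophenyl member, -5.8 kcal/mol, and the pentafluorophenyl member, -5.8 kcal/mol, and the ethoxy member, -5.4 kcal/mol, about the same.

Next, the saddle point itself. The charges are IAO charges and the bond orders are of Wiberg's kind, in the IAO basis, at B3LYP-D3(BJ)/def2-SVP. The optimised structures have lengths of 1.84 Å for C2-C1 and 2.06 Å for C7-O6 at the transition state of the fluoro member, lengths of 1.84 Å for C2-C1 and 2.05 Å for C7-O6 at the transition state of the pentafluorophenyl member and lengths of 1.84 Å for C2-C1 and 2.05 Å for C7-O6 at the transition state of the ethoxy member. Next to these stand lengths of 1.83 Å for C2-C1 and 2.06 Å for C7-O6 at the transition state of the 4-bromophenyl member and lengths of 1.85 Å for C2-C1 and 2.05 Å for C7-O6 at the transition state of the 4-chlorophenyl member. The transition state is central in all five members. C2-C1 is further along than C7-O6 at the transition state of the fluoro member, and at the transition state of the 4-chlorophenyl member, C7-O6 is less advanced than C2-C1.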